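Start with what is drawn. The reactant `[H]/N=C\[O:5][C:6](=[CH2:1])[CH:8](C)C` has a terminal methylene carbon, C1, double-bonded to C6. C6 carries two further groups: the oxygen O5, which on its other side bears a formimidoyl group, and the isopropyl carbon C8 with its two methyl groups. In the product `[H]/N=C\[O+:5]=[C-:6]/[CH2:1][CH:8](C)C` the isopropyl carbon sits on C1. C6 keeps only two neighbours, O5 and C1, and is drawn with a negative charge beside a positively charged O5. Two bonds are redrawn between the same three carbons: C8-C1 forms and C8-C6 breaks. C1, C6 and C8 make up the ring of three atoms at the transition state. On the page this is an isopropyl group stepping from one alkene carbon to its neighbour.

What would one expect from the structures alone? The forecaster reasoned that the product carbon C6 is divalent and would lie high above the alkene. It reasoned that the return migration should cost a moderate amount, so the forward climb was expected to be very high. The forecaster argued that such an endothermic step should have a late transition state. The forecaster pictured a bridged arrangement in which C8-C6 would be stretched while C8 was still distant from C1, so that the breaking bond would change before the forming one. It thought that the shift would pass over one saddle and that the path would run in one stage.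

Now follow the isopropyl carbon along the path. Two conventions are needed: barriers are counted from the minimum at the reactant end of the path; unless something else is named they are given in electronic energy, in the gas phase, at B3LYP-D3(BJ)/def2-SVP. Also, bond orders are Wiberg bond orders in the IAO basis. The place to look is the triangle of C1, C6 and C8, near the start of the stretch. The calculation gives this position for the isopropyl carbon: 3% into the stretch of the path in which the bonds change, the electronic energy at B3LYP-D3(BJ)/def2-SVP in the gas phase stands at 42.5 kcal/mol above the minimum at the reactant end of the path; C8-C1 is 2.26 Å long (bond order 0.04), C8-C6 is 1.63 Å long (0.91).

How high is the top? For the migration the calculation gives a barrier of 88.1 kcal/mol in electronic energy above the minimum at the reactant end of the path at B3LYP-D3(BJ)/def2-SVP in the gas phase. With the second functional on the same geometry it gives a barrier of 85.3 kcal/mol in electronic energy above the minimum at the reactant end of the path at ωB97M-V/def2-TZVP//B3LYP-D3(BJ)/def2-SVP in the gas phase. On the height: the blind forecast of 65.0 kcal/mol for the barrier in electronic energy above the minimum at the reactant end of the path at B3LYP-D3(BJ)/def2-SVP in the gas phase came out 23.1 kcal/mol too low.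

Where along the stretch does that top stand? By the calculation, the transition state lies at 47% of the stretch of the path in which the bonds change. On the position: the blind forecast that the transition state would be late does not hold: judged by how far the bond changes have come, the transition state is central.

Which of the two bonds to C8 moves when? According to the calculation, C8-C6 reaches half of its change at 43% of the stretch of the path in which the bonds change, and C8-C1 reaches half of its change at 46% of that stretch. On the sequence: the blind forecast that C8-C6 would change before C8-C1 along the path stays open: the calculation does not settle it.

What is the shape of the profile between the two ends? On that point, the forecast that the path would run in one stage holds: the path has a single stage.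

The remaining thing to look at is the same triangle at the product end, where C8 has settled on its new partner. There the calculation places the atoms as follows: 100% into the stretch of the path in which the bonds change, the electronic energy at B3LYP-D3(BJ)/def2-SVP in the gas phase stands at 64.9 kcal/mol above the minimum at the reactant end of the path; C8-C1 is 1.58 Å long (bond order 0.93), C8-C6 is 2.38 Å long (0.06).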